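`CC(C)O[CH2:1][C:6][Cl:7]`

An isopropoxy group sits on C1, and the chlorine Cl7 sits on the neighbouring carbon C6, in `CC(C)O[CH2:1][C:6][Cl:7]>>CC(C)O/[CH:1]=[CH:6]/[Cl:7]`.

As drawn, from left to right, this step is a 1,2-shift of hydrogen in a singlet carbene.

What does each reacting carbon carry in the starting molecule? C1 has four neighbours: the oxygen of the isopropoxy group, two hydrogens, one of them named H1, and C6. C6 has two neighbours only, C1 and Cl7, and bears no hydrogen. This two-coordinate carbon is the carbene centre, and the oxygen is attached to the carbon next to it.

What lies beyond the reacting atoms? The isopropyl group is joined to the oxygen through a carbon that carries two methyl groups and one hydrogen. None of its bonds is among those that change. The bond from the oxygen to C1 is drawn single on both sides of the arrow. No formal charge is written on either side, and each side is one molecule with the same atoms.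

Which bonds change? H1-C1 breaks, H1-C6 forms, and C1-C6 rises to a double bond. The second hydrogen on C1 stays where it is drawn, and Cl7 stays on C6.

What is new in the product? The product `CC(C)O/[CH:1]=[CH:6]/[Cl:7]` has a carbon-carbon double bond, drawn with the isopropoxy group and Cl7 on opposite sides of it. C1 now bears the oxygen and one hydrogen, and C6 bears Cl7 and the former H1.

B3LYP-D3(BJ)/def2-SVP, gas phase, for energies, geometries and harmonic frequencies alike; in this class one molecule passes through the saddle point, and both barriers count from the reactant at its lowest located minimum. The energy that vibrations keep at absolute zero, the zero-point energy, differs between starting point and saddle point: that difference is added. In electronic energy 5.7 kcal/mol, with zero-point energy 4.1 kcal/mol: this reaction's correction comes to -1.6 kcal/mol. In the 117 reactions counted for this class the median correction is -2.0 kcal/mol, four in five from -2.6 kcal/mol to -1.6 kcal/mol. What to try on a further reaction of the class: take off 2.0 kcal/mol, allow a margin of 0.6 kcal/mol; at least four cases in five stayed inside that. Here: 3.7 kcal/mol with the median correction, 4.1 kcal/mol by the calculation: 0.4 kcal/mol apart, inside the margin.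

How often such an estimate holds was counted on some computed cases of the class; for further cases it may hold less often.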